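`COC(=O)C[C:7]#[N+:6][S-:2].FC(F)[C:3]#[CH:5]>>COC(=O)C[c:7]1[n:6][s:2][c:3](C(F)F)[cH:5]1`

`COC(=O)C[C:7]#[N+:6][S-:2].c1cncc([C:3]#[CH:5])c1>>COC(=O)C[c:7]1[n:6][s:2][c:3](-c2cccnc2)[cH:5]1`

Read from left to right, both reactions drawn here are of one class: each is a 1,3-dipolar cycloaddition of a nitrile sulfide to an alkyne.

The single change between the two structures lies in the alkyne: the difluoromethyl member carries a difluoromethyl group on C3, and the 3-pyridyl member carries a 3-pyridyl group on that same atom. The rest of the two drawings is the same. The nitrile sulfide is one molecule in both reactions, a chain of C7, N6 and S2 with a triple bond C7-N6, a formal positive charge on N6 and a formal negative charge on S2. C7 bears a methylene group that links it to a methyl ester. The alkyne is terminal: C5 carries a hydrogen and is joined to C3 by the triple bond. In both reactions two bonds form, C7-C5 and S2-C3, and no bond breaks. The triple bonds C7-N6 and C5-C3 of the reactants each become ring bonds of the product. The varied group stands directly on C3, an atom of the new bond S2-C3. In the difluoromethyl member, the carbon bonded to C3 holds two fluorine atoms and one hydrogen; in the 3-pyridyl member, a carbon of a pyridine ring is bonded to C3, and the ring nitrogen lies two bonds from that carbon. Each product is an isothiazole, a five-membered ring of C7, N6, S2, C3 and C5. In it C7 keeps the side chain with the ester, C5 its hydrogen and C3 the varied group.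

The barriers are given in electronic energy, in the gas phase; a barrier means, for both members, the height above the separated molecules; at 1.0 kcal/mol or less a gap counts as too close to call; each structure is the one optimised at B3LYP-D3(BJ)/def2-SVP, whatever the level of its energy.

At B3LYP-D3(BJ)/def2-SVP the barrier is 2.5 kcal/mol for the difluoromethyl member and 4.1 kcal/mol for the 3-pyridyl member: the two lie 1.6 kcal/mol apart, and the difluoromethyl member has the lower barrier.

The difluoromethyl member comes to a barrier of 7.3 kcal/mol at ωB97M-V/def2-TZVP, the 3-pyridyl member to one of 10.2 kcal/mol; between the two lies a gap of 2.9 kcal/mol, the difluoromethyl member being the lower.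

Between B3LYP-D3(BJ)/def2-SVP and ωB97M-V/def2-TZVP the two barriers move by +4.8 kcal/mol (the difluoromethyl member) and +6.1 kcal/mol (the 3-pyridyl member); the gap between the two, counted as the 3-pyridyl member's barrier less the difluoromethyl member's, changes from +1.6 kcal/mol to +2.9 kcal/mol, by 1.3 kcal/mol.

With 383 pairs of 291 reactions of this class counted, by size, the median move is 3.8 kcal/mol for a barrier and 0.3 kcal/mol for a gap, and eight gaps of ten move by 0.7 kcal/mol or less; the order that is called at B3LYP-D3(BJ)/def2-SVP, in 134 pairs, stands at ωB97M-V/def2-TZVP in 111, is turned round in none and is too close to call in 23; this pair is among those counted.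

As for a further pair of this class, carry the gap over from B3LYP-D3(BJ)/def2-SVP to ωB97M-V/def2-TZVP unchanged and allow 0.7 kcal/mol, which covers eight cases of ten; the barriers themselves move at least twice as far: 3.8 kcal/mol in the median against 0.3 kcal/mol; these numbers are on the change of level alone, not on how true either level is.

The gap of this pair moves by 1.3 kcal/mol, which lies beyond the 0.7 kcal/mol that covers eight cases of ten; and the order stands: the lower barrier is the difluoromethyl member's at B3LYP-D3(BJ)/def2-SVP and at ωB97M-V/def2-TZVP.

How often such an estimate holds was counted on some computed cases of the class; for further cases it may hold less often.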